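`CO/[C:2](=[CH:6]/[CH:8]=[CH:7]\[CH:3]=[CH2:11])[CH2:1]C(F)(F)F`

A methoxy group sits on C2 and a trifluoromethyl group on the neighbouring C1, the carbon that carries H1, in `CO/[C:2](=[CH:6]/[CH:8]=[CH:7]\[CH:3]=[CH2:11])[CH2:1]C(F)(F)F>>CO[C:2](/[CH:6]=[CH:8]\[CH:7]=[CH:3]/[CH3:11])=[CH:1]\C(F)(F)F`. The step drawn here, read from left to right, is a [1,7]-sigmatropic hydrogen shift. The reactant is an open chain of seven carbons, running C1, C2, C6, C8, C7, C3, C11. C1 is a saturated carbon bearing two hydrogens, H1 among them, along with the trifluoromethyl group. From C2 onward the chain carries three conjugated double bonds: between C2 and C6, between C8 and C7, and between C3 and C11. C6, C8, C7 and C3 each bear one hydrogen and no other group, and C11 is an unsubstituted methylene end. As drawn, C6 and C3 stand cis across the central double bond. The hydrogen H1 passes from one end of the chain to the other: H1-C1 breaks and H1-C11 forms. Every carbon-carbon bond between these two end atoms changes its order. C1-C2 rises to a double bond, C2-C6 drops to a single bond, C6-C8 rises to a double bond, C8-C7 drops to a single bond, C7-C3 rises to a double bond, and C3-C11 drops to a single bond. In the product C11 is a methyl group on C3, and C1 bears one hydrogen and the trifluoromethyl group, cis to the methoxy group across the new double bond to C2. Counted from the reactant at its lowest located minimum: electronic energies, gas phase, geometries from B3LYP-D3(BJ)/def2-SVP throughout. At B3LYP/def2-SVP this step's barrier is 27.7 kcal/mol, at B3LYP-D3(BJ)/def2-SVP 25.2 kcal/mol: a move by -2.5 kcal/mol. Over 210 steps of the class, computed alike, that change has a median of -2.5 kcal/mol; its middle eight tenths run from -4.8 kcal/mol to -1.0 kcal/mol: this step lies inside that span. What to allow for on a next step of this class computed alike: 2.3 kcal/mol around the barrier at B3LYP/def2-SVP with the class's median added, as in eight of ten or more of these steps. For this step too the sum came within the allowance: 25.2 kcal/mol, 0.0 kcal/mol from its barrier at B3LYP-D3(BJ)/def2-SVP; without the median added the miss is 2.5 kcal/mol; this step is one of the 210 steps counted.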